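`C[C:2]1(O)O[C:3]1(C)[CH:6]=[C:7]=O`

Start with a ring of four atoms, C2, C3, C6 and C7: this is the ring in which the bonds of this step change at the saddle point. Here is the reaction as drawn: `C[C:2]1(O)O[C:3]1(C)[CH:6]=[C:7]=O>>C[C:2]1(O)O[C:3](C)=[CH:6][C:7]1=O`. Sorted by what happens to the bonds, this step stands with steps that start from one molecule, from two public data sets, recomputed at one level, in which likewise a carbon-carbon bond forms, a carbon-carbon bond breaks, a carbon-carbon single bond becomes a double bond and a carbon-carbon double bond becomes a single bond. In the steps of one class the same bonds change and the same ones share an atom; the members have at most 10 non-hydrogen atoms.

What do you start from? You have one molecule with a three-membered ring made of C2, C3 and an oxygen atom, which makes it an epoxide. C2 carries a methyl group and a hydroxyl group. C3 carries a methyl group and a ketene unit: C6 bears one hydrogen and is double-bonded to C7, and C7 is double-bonded to its own oxygen. Which bonds change? C2-C3, the carbon-carbon bond of the epoxide, breaks. C2-C7 forms, joining the ring carbon that bears the hydroxyl group to the central carbon of the ketene. C3-C6 rises to a double bond, and C7-C6 drops to a single bond. What do you end with? You get a new five-membered ring of C2, C7, C6, C3 and the oxygen atom, and that oxygen now bridges C2 and C3 as an ether link. C7 is now a ketone carbon bonded to C2 and C6, and C3 now bears the ring double bond to C6.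

In this class one molecule passes through the saddle point; its barriers here are measured from the minimum at the reactant end of the path, at B3LYP-D3(BJ)/def2-SVP, on that level's own geometries and harmonic frequencies, the gas ideal at 1 atm, 298.15 K. To the electronic barrier are added the changes in zero-point energy and thermal enthalpy and the entropy term, which is minus the temperature times the change in entropy. In electronic energy the barrier is 46.5 kcal/mol, in free energy 45.8 kcal/mol: this step's correction comes to -0.7 kcal/mol. In the 812 steps counted for this class the median correction is -2.1 kcal/mol, four in five from -3.8 kcal/mol to -0.1 kcal/mol; this step's correction lies inside that range. To estimate a further step of this class, take 2.1 kcal/mol off its electronic barrier and expect to be within 2.0 kcal/mol, as for at least four in five counted steps. On this step the rule predicts 44.4 kcal/mol, the calculation finds 45.8 kcal/mol, 1.4 kcal/mol away, inside the margin.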